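What sits on the reacting atoms? The drawing answers: `[BH3-:9][NH3+:5].c1cncc([C:1](C2CC2)=[O:7])c1>>[BH2:9][NH2:5].c1cncc([C@H:1](C2CC2)[OH:7])c1`. C1 carries a cyclopropyl ring and a pyridine ring, and it is double-bonded to O7. B9 and N5 are bonded to each other, with H9 on B9 and H5 on N5. H5-O7 and H9-C1 form, H5-N5 and B9-H9 break, and C1-O7 drops to a single bond. The step drawn here, read from left to right, is a transfer of two hydrogens from an amine borane to a carbonyl group.

What should the barrier be? The forecaster reasoned that C1 would have to pyramidalize while both hydrogens are in flight. It thought the pyridine ring and the cyclopropyl group would make the carbonyl less electrophilic by feeding electron density into it, but it was mistaken about the pyridine ring, which is electron-poor and withdraws electron density. It thought the two groups would hinder the approach of the amine borane. It concluded that both effects should add to the barrier. For the whole step, the forecaster reasoned that turning a carbonyl into a carbinol should release energy. It expected the loss of the charge-separated amine borane to add driving force, and it thought conjugation in the ketone would trim the total.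

Before any number, what are its terms? Unless something else is named, an energy here is an electronic energy at ωB97M-V/def2-TZVP on geometries from B3LYP-D3(BJ)/def2-SVP in the gas phase, and a barrier is counted from the separated molecules. For the saddle point, the calculation finds a barrier of 8.8 kcal/mol in electronic energy above the separated molecules at ωB97M-V/def2-TZVP//B3LYP-D3(BJ)/def2-SVP in the gas phase. The blind forecast of 24.0 kcal/mol for the barrier in electronic energy above the separated molecules at ωB97M-V/def2-TZVP//B3LYP-D3(BJ)/def2-SVP in the gas phase came out 15.2 kcal/mol too high.

Is a bare electronic energy what a molecule has to pay? Zero-point energy is the vibrational energy that a molecule keeps even at absolute zero. With that term in, the climb stands at a barrier of 7.4 kcal/mol in electronic energy with zero-point energy above the separated molecules at ωB97M-V/def2-TZVP//B3LYP-D3(BJ)/def2-SVP in the gas phase. Enthalpy brings a barrier of 6.5 kcal/mol in enthalpy above the separated molecules at ωB97M-V/def2-TZVP//B3LYP-D3(BJ)/def2-SVP in the gas phase. What does free energy say? The computed answer is a barrier of 18.9 kcal/mol in free energy (harmonic, 1 atm) above the separated molecules at ωB97M-V/def2-TZVP//B3LYP-D3(BJ)/def2-SVP in the gas phase. Does the treatment of the low modes change that? Their treatment brings a barrier of 19.3 kcal/mol in free energy (low modes after Grimme, 1 atm) above the separated molecules at ωB97M-V/def2-TZVP//B3LYP-D3(BJ)/def2-SVP in the gas phase. And the standard state? The next variant comes out as a barrier of 17.0 kcal/mol in free energy (harmonic, 1 M) above the separated molecules at ωB97M-V/def2-TZVP//B3LYP-D3(BJ)/def2-SVP in the gas phase. The remaining one is a barrier of 17.4 kcal/mol in free energy (low modes after Grimme, 1 M) above the separated molecules at ωB97M-V/def2-TZVP//B3LYP-D3(BJ)/def2-SVP in the gas phase.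

Where does the count begin? The partners also form a complex, and a count can start there. How far apart do the two zeros lie? Counted from the complex of the two partners the barrier in electronic energy at B3LYP-D3(BJ)/def2-SVP in the gas phase is 11.7 kcal/mol higher than counted from the separated molecules. The depth of the complex is no sharp number here: in a double-zeta basis close partners borrow each other's basis functions, and that lowers both the complex and the transition state by a few kcal/mol against the separated molecules. The climb from this other zero comes to a barrier of 18.4 kcal/mol in electronic energy above the complex of the two partners at ωB97M-V/def2-TZVP//B3LYP-D3(BJ)/def2-SVP in the gas phase. Its counterpart for the standard state above is a barrier of 18.2 kcal/mol in free energy (harmonic, 1 M) above the complex of the two partners at ωB97M-V/def2-TZVP//B3LYP-D3(BJ)/def2-SVP in the gas phase.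

Where does the step lead? The energy of the whole step: the blind forecast of -18.0 kcal/mol for the reaction energy in electronic energy between the separate, relaxed molecules of the two sides at ωB97M-V/def2-TZVP//B3LYP-D3(BJ)/def2-SVP in the gas phase came out 1.2 kcal/mol too low, which counts as a hit. The step has a reaction energy of -16.8 kcal/mol in electronic energy between the separate, relaxed molecules of the two sides at ωB97M-V/def2-TZVP//B3LYP-D3(BJ)/def2-SVP in the gas phase. The path shows a reaction energy of -11.8 kcal/mol in electronic energy between the minima at the two ends of the path at ωB97M-V/def2-TZVP//B3LYP-D3(BJ)/def2-SVP in the gas phase. The geometry method yields a reaction energy of -9.4 kcal/mol in electronic energy between the minima at the two ends of the path at B3LYP-D3(BJ)/def2-SVP in the gas phase.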